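`C[C:7]1=[CH:4]C[CH:2]=[CH:8]1.FC(F)(F)[CH:9]=[O:6]>>C[C:7]1=[CH:8][C@H:2]2C[C@@H:4]1[C@@H:9](C(F)(F)F)[O:6]2`

`C[C:7]1=[CH:4]C[CH:2]=[CH:8]1.C[CH:9]=[O:6]>>C[C:7]1=[CH:8][C@@H:2]2C[C@H:4]1[C@H:9](C)[O:6]2`

Each of the two reactions drawn here, read from left to right, is a hetero-Diels-Alder reaction of a diene with a heterodienophile.

Same in both: the diene is methylcyclopentadiene, a five-membered carbon ring. C4-C7 and C8-C2 are its double bonds, linked through C7-C8. A methyl group sits on C7, and a methylene carbon closes the ring between C2 and C4. The ends of the diene are C4 and C2. The partner in each case is an aldehyde, with C9 as the carbonyl carbon and O6 as its oxygen.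

Two bonds form in each member: C4-C9 and C2-O6. No bond is drawn as breaking outright. C9-O6 drops to a single bond, as do C4-C7 and C8-C2, and C7-C8 rises to a double bond.

The one group that differs sits directly on C9, a reacting atom, which takes on the new bond to C4. It is a trifluoromethyl group in the trifluoromethyl member, whose partner is trifluoroacetaldehyde, and a methyl group in the methyl member, whose partner is acetaldehyde.

Each product is a bridged bicycle. Its six-membered ring runs through C4, C7, C8, C2, O6 and C9, and the methylene carbon bridges C2 and C4. O6 is now an ether oxygen.

Both levels use one set of geometries, optimised at B3LYP-D3(BJ)/def2-SVP; the two barriers have the same kind of zero: the separated molecules; the numbers compared are electronic energies in the gas phase; two barriers that lie 1.0 kcal/mol or less apart count as too close to call.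

The trifluoromethyl member's barrier stands at 11.4 kcal/mol and the methyl member's at 24.2 kcal/mol at B3LYP/def2-SVP: the trifluoromethyl member has the lower barrier, by 12.8 kcal/mol.

For the trifluoromethyl member the barrier at B3LYP-D3(BJ)/def2-SVP is 3.8 kcal/mol, for the methyl member it is 16.9 kcal/mol; between the two lies a gap of 13.1 kcal/mol, the trifluoromethyl member being the lower.

From B3LYP/def2-SVP to B3LYP-D3(BJ)/def2-SVP the trifluoromethyl member's barrier moves by -7.6 kcal/mol and the methyl member's by -7.3 kcal/mol; with its sign, as the methyl member's barrier less the trifluoromethyl member's, the gap reads +12.8 kcal/mol and then +13.1 kcal/mol: a move of 0.3 kcal/mol.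

Among 509 counted pairs that 516 reactions of the class form, the median size of a barrier's move is 7.2 kcal/mol, that of a gap's move 0.3 kcal/mol; 0.8 kcal/mol or less is the move of eight gaps in ten; counted over the 349 pairs whose gap is called at B3LYP/def2-SVP: the same order at B3LYP-D3(BJ)/def2-SVP in 322, the other order in 2, too close to call in 25; the count takes in this pair too.

Where a further pair of the class comes in, carry the gap over from B3LYP/def2-SVP to B3LYP-D3(BJ)/def2-SVP unchanged and allow 0.8 kcal/mol, which covers eight cases of ten; a barrier by itself moves by 7.2 kcal/mol in the median, at least twice as far as a gap (0.3 kcal/mol); none of these numbers says how accurate either level is.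

This pair's own move of the gap, 0.3 kcal/mol, lies within the 0.8 kcal/mol that covers eight cases of ten; and the order stands: the lower barrier is the trifluoromethyl member's at B3LYP/def2-SVP and at B3LYP-D3(BJ)/def2-SVP.

How often such an estimate holds was counted on some computed cases of the class; for further cases it may hold less often.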